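Student: What changes in this molecule, atom by atom, from the left of the arrow to the right?

Tutor: Start from the groups at the reacting atoms, in the drawing `CCOC(=O)[C:9]1=[CH:10][CH2:2][S:4](=O)(=O)[CH2:3][CH:6]=[CH:5]1>>CCOC(=O)/[C:9]([CH:10]=[CH2:2])=[CH:5]/[CH:6]=[CH2:3].O=[S:4]=O`.

As drawn, from left to right, this step is a cheletropic loss of sulfur dioxide from a 2,7-dihydrothiepine 1,1-dioxide to a hexa-1,3,5-triene whose middle double bond is cis along the chain.

The reactant is a seven-membered ring of six carbons and one sulfur. The sulfur, S4, carries two oxygens, and its ring neighbours C2 and C3 are methylene carbons, each with two hydrogens. C2 is joined to C10, and C3 is joined to C6. C10 and C6 each carry one hydrogen, and each stands in one of the ring's two carbon-carbon double bonds, C10-C9 and C5-C6. C9 bears the ethyl ester group, C5 bears one hydrogen, and a single bond joins C9 to C5. The product side holds two molecules. One is sulfur dioxide, S4 with its two oxygens and no carbon partner. The other is an open chain of six carbons, with the ester group on C9 and methylene ends at C2 and C3. C2-S4 breaks, and C3-S4 breaks. C2-C10 rises to a double bond, C9-C5 rises to a double bond, and C6-C3 rises to a double bond. C10-C9 drops to a single bond, and C5-C6 drops to a single bond.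

The two levels differ in how the energy is computed, not in the structures: the geometries are those of B3LYP-D3(BJ)/def2-SVP; by reaction energy is meant the difference between the separate, relaxed molecules of the two sides; the energies are electronic, in the gas phase.

At B3LYP-D3(BJ)/def2-SVP this step's reaction energy is 13.2 kcal/mol; at ωB97M-V/def2-TZVP it is 22.3 kcal/mol; that is a shift of +9.1 kcal/mol.

In this class, with 137 steps counted, the median shift is +7.2 kcal/mol and eight of ten fall between +5.3 kcal/mol and +8.6 kcal/mol; this step, one of those counted, lies over that span.

On a further step of the class, the class's rule gives that step's reaction energy at ωB97M-V/def2-TZVP as the one at B3LYP-D3(BJ)/def2-SVP plus 7.2 kcal/mol, with a margin of 1.9 kcal/mol, that span's farthest reach from its median; the margin is on the shift between the two levels alone, not on how accurate either level is.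

On this step: 13.2 kcal/mol plus 7.2 kcal/mol gives 20.4 kcal/mol, where ωB97M-V/def2-TZVP gives 22.3 kcal/mol; the two values lie 1.9 kcal/mol apart, inside the margin; without the median shift the two values lie 9.1 kcal/mol apart; a step beyond the span's end nearer the median can still lie inside the margin, which is the span's longer side.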